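On the left of `C[Si](C)(C)[c:3]1[cH:8][cH:7]oc(=O)[cH:1]1.FC(F)[C:6]#[CH:4]>>C[Si](C)(C)[C:3]1=[CH:8][C@H:7]2OC(=O)[C@@H:1]1[C:6](C(F)F)=[CH:4]2`, a trimethylsilyl group sits on C3 of the pyrone ring and a difluoromethyl group sits on C6 of the alkyne. The step drawn here, read from left to right, is a Diels-Alder reaction of a 2-pyrone with an alkyne.

The pyrone `C[Si](C)(C)[c:3]1[cH:8][cH:7]oc(=O)[cH:1]1` is a six-membered ring holding one ring oxygen and a carbonyl carbon bonded to that oxygen. Going round from the carbonyl carbon, the ring runs through C1, C3, C8 and C7 and back to the ring oxygen. C1 carries a hydrogen and stands next to the carbonyl carbon. C7 carries a hydrogen and stands next to the ring oxygen. C8 carries a hydrogen as well. The diene is C1, C3, C8 and C7: its two ends each bear a hydrogen and each touch one end of the ring ester, and the silyl group stands on an inner diene carbon, right beside C1. The partner `[CH:4]#[C:6]C(F)F` is a terminal alkyne: C4 carries a hydrogen, and C6 carries the difluoromethyl group, a carbon with two fluorines and one hydrogen.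

As drawn, C1-C6 forms and C7-C4 forms. Inside the old diene, C1-C3 drops to a single bond, C8-C7 drops to a single bond, and C3-C8 rises to a double bond. C6-C4 drops from a triple to a double bond.

The product `C[Si](C)(C)[C:3]1=[CH:8][C@@H:7]2[CH:4]=[C:6](C(F)F)[C@H:1]1C(=O)O2` has a new six-membered carbon ring, bridged across C1 and C7 by the intact ring ester. C1 and C7 are now the two bridgehead carbons, each still with its hydrogen. The silyl group stands on the new alkene carbon C3, and the difluoromethyl group on the new alkene carbon C6.

Counted from the separated molecules: electronic energies, gas phase, geometries from B3LYP-D3(BJ)/def2-SVP throughout. This step's barrier is 12.4 kcal/mol at B3LYP-D3(BJ)/def2-SVP and 18.3 kcal/mol at ωB97M-V/def2-TZVP: it moves by +5.9 kcal/mol. That move has a median of +4.7 kcal/mol in its class (77 steps computed alike) and runs from +4.0 kcal/mol to +8.1 kcal/mol in eight of ten: this step lies inside that span. What to allow for on a next step of this class computed alike: 3.4 kcal/mol around the barrier at B3LYP-D3(BJ)/def2-SVP with the class's median added, as in eight of ten or more of these steps. This step's own sum, 17.1 kcal/mol, misses its barrier at ωB97M-V/def2-TZVP by 1.2 kcal/mol: within the allowance; without the median added the miss is 5.9 kcal/mol; this step is itself among the 77 steps counted.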